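Two bonds have to break in `CC(C)C[C@@:2]1([N:5](C)C)[N:6]=[N:4]1>>CC(C)C[C:2][N:5](C)C.[N:6]#[N:4]`: C2-N6 and C2-N4. No new bond has to form. The reactant `CC(C)C[C:2]1([N:5](C)C)[N:6]=[N:4]1` is a three-membered ring of one carbon and two nitrogens, and the two nitrogens of that ring share a double bond. The ring carbon also bears an isobutyl group and a dimethylamino group. C2 keeps both of these groups in `CC(C)C[C]N(C)C`, and there it is drawn with two bonds. N6-N4, drawn double in the ring, is drawn triple in `N#N`. The step drawn here, read from left to right, is a loss of dinitrogen from a diazirine to a carbene.

How high is the barrier of this step? And how far does the number quoted for one saddle point depend on the kind of energy, the level of theory and the medium?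

A convention comes before any number: energies are given in electronic energy at ωB97M-V/def2-TZVP//B3LYP-D3(BJ)/def2-SVP in the gas phase, unless something else is named, and a barrier is counted from the reactant at its lowest located minimum. For the saddle point between `CC(C)CC1(N(C)C)N=N1` and the two products, the calculation gives a barrier of 19.6 kcal/mol in electronic energy above the reactant at its lowest located minimum at ωB97M-V/def2-TZVP//B3LYP-D3(BJ)/def2-SVP in the gas phase.

The bare electronic energy is only the starting kind. Zero-point energy comes next, with a barrier of 17.9 kcal/mol in electronic energy with zero-point energy above the reactant at its lowest located minimum at ωB97M-V/def2-TZVP//B3LYP-D3(BJ)/def2-SVP in the gas phase. The enthalpy of activation is the difference in enthalpy between the saddle point and the reactant. For this kind of energy, the same saddle point has a barrier of 18.2 kcal/mol in enthalpy above the reactant at its lowest located minimum at ωB97M-V/def2-TZVP//B3LYP-D3(BJ)/def2-SVP in the gas phase. Free energy follows, with a barrier of 17.7 kcal/mol in free energy (harmonic, 1 atm) above the reactant at its lowest located minimum at ωB97M-V/def2-TZVP//B3LYP-D3(BJ)/def2-SVP in the gas phase. The other standard state gives a barrier of 17.7 kcal/mol in free energy (harmonic, 1 M) above the reactant at its lowest located minimum at ωB97M-V/def2-TZVP//B3LYP-D3(BJ)/def2-SVP in the gas phase. The other treatment of the low modes gives a barrier of 17.5 kcal/mol in free energy (low modes after Grimme, 1 atm) above the reactant at its lowest located minimum at ωB97M-V/def2-TZVP//B3LYP-D3(BJ)/def2-SVP in the gas phase. Its counterpart at the other standard state is a barrier of 17.5 kcal/mol in free energy (low modes after Grimme, 1 M) above the reactant at its lowest located minimum at ωB97M-V/def2-TZVP//B3LYP-D3(BJ)/def2-SVP in the gas phase.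

What does the electronic barrier become when the structures stay in place and only the level of theory changes? On the geometries optimised at B3LYP-D3(BJ)/def2-SVP, the saddle point's and those of the minima on both sides, the barrier in electronic energy above the reactant at its lowest located minimum in the gas phase comes to 17.0 kcal/mol at B3LYP-D3(BJ)/def2-SVP, 15.3 kcal/mol at B3LYP/6-31G(d), 21.9 kcal/mol at PBE0-D3(BJ)/def2-SVP, 19.8 kcal/mol at ωB97X-D/def2-TZVP and 19.6 kcal/mol at ωB97M-V/def2-TZVP. Taken one at a time, set against B3LYP-D3(BJ)/def2-SVP, B3LYP/6-31G(d)//B3LYP-D3(BJ)/def2-SVP lowers the barrier, counted from the reactant at its lowest located minimum, by 1.7 kcal/mol, both in electronic energy in the gas phase. Two further shifts complete the comparison: set against B3LYP-D3(BJ)/def2-SVP, PBE0-D3(BJ)/def2-SVP//B3LYP-D3(BJ)/def2-SVP raises the barrier, counted from the reactant at its lowest located minimum, by 4.9 kcal/mol, both in electronic energy in the gas phase, and set against B3LYP-D3(BJ)/def2-SVP, ωB97X-D/def2-TZVP//B3LYP-D3(BJ)/def2-SVP raises the barrier, counted from the reactant at its lowest located minimum, by 2.8 kcal/mol, both in electronic energy in the gas phase.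

Continuum models of a solvent come last. For the first solvent, going from the gas phase to a conductor-like polarizable continuum model of acetonitrile at B3LYP-D3(BJ)/def2-SVP, in electronic energy, lowers the barrier, counted from the reactant at its lowest located minimum, by 1.4 kcal/mol, and going from the gas phase to the SMD (solvation model based on density) continuum model of acetonitrile at B3LYP-D3(BJ)/def2-SVP, in electronic energy, lowers the barrier, counted from the reactant at its lowest located minimum, by 1.2 kcal/mol. For the second, going from the gas phase to a conductor-like polarizable continuum model of toluene at B3LYP-D3(BJ)/def2-SVP, in electronic energy, moves the barrier, counted from the reactant at its lowest located minimum, by 0.7 kcal/mol, which counts as about the same, and going from the gas phase to the SMD (solvation model based on density) continuum model of toluene at B3LYP-D3(BJ)/def2-SVP, in electronic energy, moves the barrier, counted from the reactant at its lowest located minimum, by 0.6 kcal/mol, which counts as about the same.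

The step carries a reaction energy of -22.6 kcal/mol in electronic energy between the minima at the two ends of the path at ωB97M-V/def2-TZVP//B3LYP-D3(BJ)/def2-SVP in the gas phase. It also shows a reaction energy of -17.3 kcal/mol in electronic energy between the minima at the two ends of the path at B3LYP-D3(BJ)/def2-SVP in the gas phase.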